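`C[SiH:6](C)[CH2:7]/[CH:1]=[CH:8]/c1cccnc1`

Two methyl groups and one hydrogen sit on the silicon atom Si6, and a pyridine ring sits on the alkene carbon C8, in the reaction `C[SiH:6](C)[CH2:7]/[CH:1]=[CH:8]/c1cccnc1>>C[SiH:6](C)[C@H:8](c1cccnc1)[CH:1]=[CH2:7]`. The step drawn here, read from left to right, is a 1,3-silyl shift of an allylsilane. The reactant `C[SiH:6](C)[CH2:7]/[CH:1]=[CH:8]/c1cccnc1` carries no formal charge. Its chain runs from Si6 through the methylene carbon C7 to the alkene carbons C1 and C8. C7 bears two hydrogens besides its bonds to Si6 and C1. C1 bears one hydrogen and stands between C7 and C8. C8 bears one hydrogen and the ring. The C1-C8 double bond is drawn trans, with C7 and the ring on opposite sides of it. The pyridine ring is six-membered, with five carbons and one nitrogen. Its point of attachment is a carbon separated from the nitrogen by one further ring carbon. The ring nitrogen has no bond to the chain, and every atom of the ring keeps its bonds in this reaction. The two methyl groups and the hydrogen on Si6 also stay in place. Four bonds change between the labelled atoms. Si6-C7 breaks and Si6-C8 forms, while C7-C1 rises to a double bond and C1-C8 drops to a single bond. The product `[CH2:7]=[CH:1][C@@H:8](c1cccnc1)[SiH:6](C)C` therefore has a new silicon-carbon bond at C8 and a terminal alkene. C8 now bears silicon, the ring, the vinyl group and one hydrogen, four different groups, and is drawn as a stereocentre. C7 is now a methylene end with no bond to silicon. Geometries from B3LYP-D3(BJ)/def2-SVP; on them electronic energies in the gas phase, barriers from the reactant at its lowest located minimum. At B3LYP/def2-SVP this step's barrier is 51.1 kcal/mol, at B3LYP-D3(BJ)/def2-SVP 48.1 kcal/mol: a move by -3.0 kcal/mol. That move has a median of -1.6 kcal/mol in its class (138 steps computed alike) and runs from -2.6 kcal/mol to -0.4 kcal/mol in eight of ten: this step lies under the lower end of that span. For a next step of this class computed alike: add the class's median to the barrier at B3LYP/def2-SVP and allow for 1.2 kcal/mol: in eight of ten or more of these steps the sum lay that near the barrier at B3LYP-D3(BJ)/def2-SVP. For this step the sum is 49.5 kcal/mol and the barrier at B3LYP-D3(BJ)/def2-SVP 48.1 kcal/mol: 1.4 kcal/mol apart, outside the allowance; without the median added the miss is 3.0 kcal/mol; this step is itself among the 138 steps counted.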